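`[CH:2]#[CH:8].C1CC([S:5][OH:1])C1>>C1CC([S@:5]([CH:8]=[CH2:2])=[O:1])C1`

`[CH:2]#[CH:8].c1coc([S:5][OH:1])c1>>c1coc([S@@:5]([CH:8]=[CH2:2])=[O:1])c1`

The two reactions drawn here belong to one class: read from left to right, each is a syn addition of a sulfenic acid to an alkyne over five centres, giving the vinyl sulfoxide.

What stays the same in the cyclobutyl member and the 2-furyl member is the alkyne, plain acetylene with its triple bond between C2 and C8, and the working end of the sulfenic acid, where H1 sits on O1 and O1 sits on S5. In both, C2-H1 forms, C8-S5 forms and O1-H1 breaks, while C2-C8 drops to a double bond. The one group that is changed is the ring on S5: a saturated four-carbon ring in the cyclobutyl member, and a five-membered ring of four carbons and one oxygen in the 2-furyl member, attached through the carbon next to that oxygen. Either ring is bonded directly to S5, a reacting atom that gains a bond. In each product, S5 carries the ring, a double bond to O1 and a vinyl group, with C8 on sulfur and the former H1 on the end carbon C2.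

For either member a barrier is the height above the separated molecules; both kinds of energy are computed on one set of geometries, optimised at B3LYP-D3(BJ)/def2-SVP, with the harmonic frequencies from there; at 1.0 kcal/mol or less a gap counts as too close to call; the level B3LYP-D3(BJ)/def2-SVP and the gas phase apply to every barrier here; zero-point-corrected means that the zero-point energy of the harmonic vibrations is added to the electronic energy.

In electronic energy the calculation gives 7.5 kcal/mol for the cyclobutyl member and 12.0 kcal/mol for the 2-furyl member: the two lie 4.5 kcal/mol apart, and the cyclobutyl member has the lower barrier.

The cyclobutyl member's barrier stands at 6.6 kcal/mol and the 2-furyl member's at 10.5 kcal/mol in the zero-point-corrected energy: the two lie 3.9 kcal/mol apart, and the cyclobutyl member has the lower barrier.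

From electronic energy to the zero-point-corrected energy the cyclobutyl member's barrier moves by -0.9 kcal/mol and the 2-furyl member's by -1.5 kcal/mol: the gap (the 2-furyl member's barrier less the cyclobutyl member's) goes from +4.5 kcal/mol to +3.9 kcal/mol and so moves by 0.6 kcal/mol.

Among 270 counted pairs that 194 reactions of the class form, by size, the median move is 1.3 kcal/mol for a barrier and 0.2 kcal/mol for a gap, and eight gaps of ten move by 0.4 kcal/mol or less; of the 116 pairs whose gap is called in electronic energy, the order in the zero-point-corrected energy is the same in 110, the reverse in none and too close to call in 6; the count takes in this pair too.

Where a further pair of the class comes in, what the gap is in electronic energy serves as the estimate in the zero-point-corrected energy, and eight of ten stay within 0.4 kcal/mol of that; the barriers themselves move at least twice as far: 1.3 kcal/mol in the median against 0.2 kcal/mol; the 0.4 kcal/mol comes from the spread of the gaps' moves and says nothing of the error of the harmonic treatment.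

This pair's gap moves by 0.6 kcal/mol, beyond the allowance of 0.4 kcal/mol; the order of the two holds, with the cyclobutyl member the lower in electronic energy as in the zero-point-corrected energy.

How often such an estimate holds was counted on some computed cases of the class; for further cases it may hold less often.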